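Two fluorines sit on the boron and a dioxolane ring sits on the nitrogen next to it in `F[B-:9](F)([CH2:2][CH:6]=[CH2:5])[N+:8](C1OCCO1)=[CH2:7]>>F[B:9](F)[N:8](C1OCCO1)[CH2:7][CH2:5][CH:6]=[CH2:2]`. As drawn, from left to right, this step is a transfer of the allyl group from boron to the imine carbon within the adduct of an allylborane with an imine, over a ring of six, giving an aminoborane. On the left stands a single molecule, the adduct. Boron B9 is joined to the allyl group through its methylene carbon C2, and the double bond of that group runs from C6 to C5, the end of the allyl group away from boron. N8 carries a double bond to the methylene carbon C7. As drawn, B9 bears a formal negative charge and N8 a formal positive charge. The dioxolane is a ring of five, three carbons and two oxygens, attached through the carbon between the two oxygens. On the right also stands a single molecule, the aminoborane, with no formal charge on any atom. C5-C7 forms, a new carbon-carbon bond. C2-B9 breaks. N8-C7 drops to a single bond. C5-C6 drops to a single bond as well, and C6-C2 rises to a double bond. The nitrogen of the product carries a butenyl chain, attached through C7, and C2 is the free methylene end of that chain. The two reaction energies told here are taken between the reactant and the product, each at its lowest located minimum, as the product side's energy less the reactant side's; throughout this class one molecule becomes another; geometries, harmonic frequencies and energies are all computed at B3LYP-D3(BJ)/def2-SVP in the gas phase. This step's reaction energy: -29.6 kcal/mol in electronic energy, -27.6 kcal/mol with zero-point energy; the correction is +2.0 kcal/mol. Every vibration keeps some energy even at absolute zero, its zero-point energy; no molecule is gained or lost here, so the correction reflects stiffer or softer vibrations, not more or fewer of them. Class aside, over 14,077 computed steps in which one molecule becomes another, none larger than 26 non-hydrogen atoms, the median correction is 0.0 kcal/mol, four in five from -0.9 kcal/mol to +1.8 kcal/mol; without a class to go by, the estimate is the electronic reaction energy itself, give or take 1.8 kcal/mol. Within the class, over 42 counted steps, the correction has its median at +1.8 kcal/mol; +1.4 kcal/mol to +2.2 kcal/mol holds four of five; the step told here stands inside that range. The reaction energy with zero-point energy of a further step of this class is estimated by its electronic reaction energy plus 1.8 kcal/mol, the margin being 0.4 kcal/mol (how far that range reaches from its median); what the margin covers is the correction's spread, not the error of a reaction energy. On this step the coarser rule adds nothing: -29.6 kcal/mol against -27.6 kcal/mol computed, 2.0 kcal/mol apart, outside the coarser rule's margin of 1.8 kcal/mol. Worked with the class's median, -29.6 kcal/mol plus 1.8 kcal/mol comes to -27.8 kcal/mol, 0.2 kcal/mol from the computed -27.6 kcal/mol, inside the class's margin of 0.4 kcal/mol; on this step the class's rule is the closer of the two.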